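Start with what sits where in `CO/[CH:1]=[CH:8]/[CH:4]=[CH2:5].CC[C:2]#[C:6]C(C)=O>>CC[C:2]1=[C:6](C(C)=O)[CH2:5][CH:4]=[CH:8][C@H:1]1OC`. C1 carries the methoxy group at one end of the chain C1, C8, C4, C5, and C5 is a bare methylene end. Across the triple bond, C2 carries an ethyl group and C6 an acetyl group. Two bonds must form, C5-C6 and C1-C2, and the ring that closes has six atoms. As drawn, C4-C8 rises to a double bond, while C5-C4 and C8-C1 drop to single bonds.

As drawn, from left to right, this step is a Diels-Alder reaction with an alkyne as the dienophile. Turning an acyl group about its bond to the alkyne carbon can give more than one saddle point, and only one of them is given here, so its barrier is not shown to be the lowest; in a check of twelve reactions of ester and ketone alkynes (b3lyp-d3bj with def2-svp, three starts each, one group turned) two or three were found, the next about as high as the lowest on ten.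

What could anyone claim from these structures alone? The forecaster reasoned that an alkyne should react less readily than the matching alkene because it must bend out of line. It reasoned that the ethyl group on C2 would work against the acetyl group on C6. It thought the methoxy group on C1 would lower the barrier. For the overall energy change, the forecaster expected a strongly exothermic step. It reasoned that two pi bonds would be converted into two sigma bonds. It also argued that an alkyne should release more energy than an alkene because its triple bond would become a double bond. Bare electronic energy, it thought, would make the step look even more favourable.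

Those are claims, so what has to be fixed before any number can test them? The convention comes first: what follows is electronic energy at ωB97M-V/def2-TZVP on geometries from B3LYP-D3(BJ)/def2-SVP in the gas phase, with each barrier counted from the separated molecules, wherever nothing else is named.

How high is the climb, then? The calculation gives a barrier of 20.7 kcal/mol above the separated molecules, in electronic energy at ωB97M-V/def2-TZVP//B3LYP-D3(BJ)/def2-SVP in the gas phase. The blind forecast of 20.0 kcal/mol for the barrier in electronic energy above the separated molecules at ωB97M-V/def2-TZVP//B3LYP-D3(BJ)/def2-SVP in the gas phase came out 0.7 kcal/mol too low, which counts as a hit.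

But is the bare electronic figure the one to quote? With zero-point energy included, the saddle point stands at a barrier of 21.8 kcal/mol above the separated molecules, in electronic energy with zero-point energy at ωB97M-V/def2-TZVP//B3LYP-D3(BJ)/def2-SVP in the gas phase. Enthalpy brings a barrier of 21.2 kcal/mol above the separated molecules, in enthalpy at ωB97M-V/def2-TZVP//B3LYP-D3(BJ)/def2-SVP in the gas phase. Free energy comes next, with a barrier of 35.3 kcal/mol above the separated molecules, in free energy (harmonic, 1 atm) at ωB97M-V/def2-TZVP//B3LYP-D3(BJ)/def2-SVP in the gas phase. The treatment of the low modes brings a barrier of 36.0 kcal/mol above the separated molecules, in free energy (low modes after Grimme, 1 atm) at ωB97M-V/def2-TZVP//B3LYP-D3(BJ)/def2-SVP in the gas phase.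

One choice is still open. A standard state fixes the reference at which each molecule is counted, and for a free energy of dissolved molecules that reference is a fixed molar concentration. Harmonic modes on this reference yield a barrier of 33.4 kcal/mol above the separated molecules, in free energy (harmonic, 1 M) at ωB97M-V/def2-TZVP//B3LYP-D3(BJ)/def2-SVP in the gas phase. The low-mode treatment on the same reference yields a barrier of 34.1 kcal/mol above the separated molecules, in free energy (low modes after Grimme, 1 M) at ωB97M-V/def2-TZVP//B3LYP-D3(BJ)/def2-SVP in the gas phase.

What happens if the geometries stay and the level of theory changes? The barrier in electronic energy above the separated molecules in the gas phase, always with the saddle point and the minima on both sides as optimised at B3LYP-D3(BJ)/def2-SVP, comes to 14.6 kcal/mol at B3LYP-D3(BJ)/def2-SVP, 13.9 kcal/mol at B3LYP-D3(BJ)/6-31G(d), 13.1 kcal/mol at PBE0-D3(BJ)/def2-SVP, 15.8 kcal/mol at PBE0-D3(BJ)/def2-TZVP and 20.7 kcal/mol at ωB97M-V/def2-TZVP. Taken against the geometry's own level, from B3LYP-D3(BJ)/def2-SVP to B3LYP-D3(BJ)/6-31G(d)//B3LYP-D3(BJ)/def2-SVP the barrier, counted from the separated molecules, moves by 0.7 kcal/mol: the two values count as about the same; both barriers are in electronic energy in the gas phase. Next, from B3LYP-D3(BJ)/def2-SVP to PBE0-D3(BJ)/def2-SVP//B3LYP-D3(BJ)/def2-SVP the barrier, counted from the separated molecules, falls by 1.5 kcal/mol; both barriers are in electronic energy in the gas phase. Then, from B3LYP-D3(BJ)/def2-SVP to PBE0-D3(BJ)/def2-TZVP//B3LYP-D3(BJ)/def2-SVP the barrier, counted from the separated molecules, rises by 1.2 kcal/mol; both barriers are in electronic energy in the gas phase.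

Where does the step lead? The path ends with a reaction energy that comes to -52.0 kcal/mol between the minima at the two ends of the path, in electronic energy at ωB97M-V/def2-TZVP//B3LYP-D3(BJ)/def2-SVP in the gas phase. The geometry's own level has a reaction energy that comes to -51.3 kcal/mol between the minima at the two ends of the path, in electronic energy at B3LYP-D3(BJ)/def2-SVP in the gas phase. The relaxed molecules show a reaction energy that comes to -54.2 kcal/mol between the separate, relaxed molecules of the two sides, in electronic energy at ωB97M-V/def2-TZVP//B3LYP-D3(BJ)/def2-SVP in the gas phase. The blind forecast of -40.0 kcal/mol for the reaction energy in electronic energy between the separate, relaxed molecules of the two sides at ωB97M-V/def2-TZVP//B3LYP-D3(BJ)/def2-SVP in the gas phase came out 14.2 kcal/mol too high.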